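Let us put the starting ring on the board: `C[Si](C)(C)[C@@H:8]1[C:4](=O)[CH:6]=[C:7]1OC(F)(F)F`. The ring has four atoms. C4 carries the carbonyl oxygen. C6 carries one hydrogen and has a double bond to C7. C7 carries the trifluoromethoxy group through that group's oxygen. C8 carries one hydrogen and the trimethylsilyl group, and we see that it is joined to both C7 and the carbonyl carbon C4.

We start both paths from this one ring, and we draw the same bond changes for each. C4-C8 breaks. C7-C8 rises to a double bond. C6-C7 drops to a single bond. C4-C6 rises to a double bond, and C4 ends up as the central carbon of a ketene. The Z-alkene path ends in `C[Si](C)(C)/[CH:8]=[C:7](/[CH:6]=[C:4]=O)OC(F)(F)F`, and the E-alkene path ends in `C[Si](C)(C)/[CH:8]=[C:7](\[CH:6]=[C:4]=O)OC(F)(F)F`. The fork lies in the arrangement across C7-C8. In the Z-alkene the trimethylsilyl group stands cis to the trifluoromethoxy group. In the E-alkene it stands trans to that group and cis to C6.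

What should we look for at C8? The forecaster reasoned that the two paths would differ in the sense of rotation at that carbon. The forecaster pictured the silyl group swinging inward toward the ketene arm on the E-alkene path and outward toward the trifluoromethoxy group on the Z-alkene path. The forecaster reasoned that the silyl group would offer a low-lying empty orbital to the breaking sigma bond. It reasoned that this donation would work when the group swung inward. The forecaster thought that the slender ketene arm at C6 would put up small resistance to an inward swing. The forecaster thought that an outward silyl group would have to approach the trifluoromethoxy group on C7. The forecaster expected that the E-alkene path would have the lower barrier, and it guessed a definite size for the gap.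

Barriers are counted from the reactant at its lowest located minimum; unless something else is named they are given in electronic energy, in the gas phase, at ωB97M-V/def2-TZVP//B3LYP-D3(BJ)/def2-SVP. On the two barriers, the blind forecast that the E-alkene path would have the lower barrier holds: the barrier in electronic energy above the reactant at its lowest located minimum at ωB97M-V/def2-TZVP//B3LYP-D3(BJ)/def2-SVP in the gas phase on the Z-alkene path, 25.3 kcal/mol, is higher than that on the E-alkene path, 22.3 kcal/mol. As for the size of the separation, the blind forecast of 3.0 kcal/mol for the gap by which the E-alkene path would lie below the other, both barriers taken in electronic energy above the reactant at its lowest located minimum at ωB97M-V/def2-TZVP//B3LYP-D3(BJ)/def2-SVP in the gas phase, came out exactly right, which counts as a hit.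

We now write the pair side by side: the E-alkene path is favoured over the Z-alkene path, of the paths computed. Put as one number, the barrier in electronic energy above the reactant at its lowest located minimum at ωB97M-V/def2-TZVP//B3LYP-D3(BJ)/def2-SVP in the gas phase of the Z-alkene path lies 3.0 kcal/mol above that of the E-alkene path.

Next we look inside the two saddle points. For the bonds, bond orders are Wiberg bond orders in the IAO basis, at B3LYP-D3(BJ)/def2-SVP. Along the reaction coordinate, the transition state is central in both paths. The two paths are about the same in the C4-C8 distance and the share of its change in bond order that C4-C8 has made, all at the transition state. The difference we can still point to on the board is the group that stands cis to C6.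

What about the products, measured against the ring? The reaction energy in electronic energy between the separate, relaxed molecules of the two sides at ωB97M-V/def2-TZVP//B3LYP-D3(BJ)/def2-SVP in the gas phase on the E-alkene path, 0.7 kcal/mol, and that on the Z-alkene path, 0.5 kcal/mol, are about the same.

Our last stop is the method that produced the geometries. The barrier in electronic energy above the reactant at its lowest located minimum at B3LYP-D3(BJ)/def2-SVP in the gas phase on the E-alkene path, 19.7 kcal/mol, is lower than that on the Z-alkene path, 21.8 kcal/mol.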